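Question: for the step `C[c:1]1[cH:8][cH:3]c(=O)o[cH:9]1.c1coc([C:6]#[CH:4])c1>>C[C:1]1=[CH:8][C@H:3]2C(=O)O[C@@H:9]1[CH:4]=[C:6]2c1ccco1`, how high is the barrier, how long are the two new bonds at the transition state, and where on the path does that transition state lie?

Answer. The forecaster reasoned that the lactone ring should be a poor diene, with some stabilisation to give up on the way to the transition state. As drawn, from left to right, this step is a Diels-Alder reaction of a 2-pyrone with an alkyne. Partner A is `C[c:1]1[cH:8][cH:3]c(=O)o[cH:9]1`, which bears C1, C3, C8 and C9, and partner B is `[CH:4]#[C:6]c1ccco1`, which bears C4 and C6. In the drawn structures, C1 carries the methyl group, C9 stands next to the ring oxygen, C3 stands next to the carbonyl carbon, and C6 carries the furan ring. Two bonds form, C3-C6 and C9-C4. C3-C8 and C1-C9 drop to single bonds, while C8-C1 and C6-C4 are drawn as the two double bonds of the product.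

The forecaster judged alkynes to be less reactive dienophiles than alkenes. It thought the furyl group only mildly activating. It expected the barrier to stand above that of a simple cyclic diene.

The two new bonds should form unevenly, the forecaster argued. It mistook C9 for the electron-rich end of the diene, which in this pyrone is C3. It expected C4 to be the open, unsubstituted end of the alkyne, so that C9-C4 should be the shorter distance. The furyl ring on C6 should hinder approach and delocalise developing charge, so the C3-C6 distance should lag. The forecaster assumed that the lost stabilisation and the bending of the alkyne should demand geometric change before bonding pays off. It concluded that the transition state should be central.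

Now to the calculation. The path runs in one stage, through a saddle point with a single imaginary frequency of 429i cm-1. Turning to the energy of this saddle point, the level is ωB97M-V/def2-TZVP//B3LYP-D3(BJ)/def2-SVP in the gas phase and the energies are given in free energy (harmonic, 1 atm), unless something else is named; a barrier is counted from the complex of the two partners. The cost of reaching it has three parts: the 18.5 kcal/mol of electronic energy to distort partner A, the 9.6 kcal/mol of electronic energy to distort partner B and the electronic interaction energy of -12.0 kcal/mol between them add up to the barrier of 16.1 kcal/mol in electronic energy above the separated molecules at B3LYP-D3(BJ)/def2-SVP in the gas phase. On the orbital side, the gap from the HOMO of partner A to the LUMO of partner B at B3LYP-D3(BJ)/def2-SVP, 5.6 eV, is larger than the gap from the HOMO of partner B to the LUMO of partner A at B3LYP-D3(BJ)/def2-SVP, 4.4 eV. From the complex, the climb comes to a barrier of 33.2 kcal/mol in free energy (harmonic, 1 atm) above the complex of the two partners at ωB97M-V/def2-TZVP//B3LYP-D3(BJ)/def2-SVP in the gas phase. The blind forecast of 32.0 kcal/mol for the barrier in free energy (harmonic, 1 atm) above the complex of the two partners at ωB97M-V/def2-TZVP//B3LYP-D3(BJ)/def2-SVP in the gas phase came out 1.2 kcal/mol too low, which counts as a hit. The step ends with a reaction energy of -29.2 kcal/mol in free energy (harmonic, 1 atm) between the minima at the two ends of the path at ωB97M-V/def2-TZVP//B3LYP-D3(BJ)/def2-SVP in the gas phase.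

Next come the distances. The optimised structure has C3-C6 at 3.08 Å at the transition state, against C3-C6 at 1.53 Å at the product end of the path. The blind forecast of 2.38 Å for C3-C6 at the transition state came out 0.70 Å too short. The second new bond shows C9-C4 at 1.87 Å, against C9-C4 at 1.51 Å at the product end of the path. The blind forecast of 2.15 Å for C9-C4 at the transition state came out 0.28 Å too long.

The electronic picture of the saddle point needs one convention: charges are IAO charges and bond orders are Wiberg bond orders in the IAO basis, at B3LYP-D3(BJ)/def2-SVP. Inside partner A, the ring bonds stand at C8-C1 with a bond order of 1.38 at the transition state, C3-C8 with a bond order of 1.50 and C1-C9 with a bond order of 1.23. The alkyne appears as C6-C4 with a bond order of 2.30. Between the partners, partner B has given up 0.08 e of charge at the transition state, and partner A has taken up 0.08 e of charge at the transition state. In the imaginary mode, C9-C4 makes up 95% of the stretching of the two forming bonds in the imaginary mode, and C3-C6 makes up 5% of the stretching of the two forming bonds in the imaginary mode.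

How far have the new bonds come? C3-C6 stands at 11% of its change in bond order at the transition state, and C9-C4 stands at 53% of its change in bond order. The two forming bonds have made 32% of their change in bond order on average. On the place of the saddle point along the path, the blind forecast that the transition state would be central does not hold: the transition state is early.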